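Bonds first, starting from the step itself. `[Pd+:6]<-1(<-[P:3](CC[P:5]1(c1ccccc1)c1ccccc1)(c1ccccc1)c1ccccc1)[CH2:2][CH2:4]c1ccc(CCCC)c(o1)=O>>[PdH+:6]<-1<-2(<-[CH2:2]=[CH:4]2c2oc(=O)c(cc2)CCCC)<-[P:3](c2ccccc2)(CC[P:5]1(c1ccccc1)c1ccccc1)c1ccccc1` As drawn, Pd6-H4 forms, and C4-H4 breaks; C4 joins Pd6 as part of the bound alkene. What happens here is the loss of a beta hydrogen from a cationic palladium alkyl to the metal. In the starting complex Pd6 carries bis(diphenylphosphino)ethane, closing a five-membered ring through P3 and P5. The neural network potential OrbMol v2 supplied both energies and geometries. Pd6 also holds the alkyl chain through C2, and C4 carries a six-membered ring with one ring oxygen, a carbonyl and a butyl group. At the start H4 and C4 are held by Pd6 in an agostic contact, which the drawing omits. At the start C2 stands across Pd6 from P5, at the end the former H4 from P3, and no rearranged form was computed. The complex is a cation with one charge, taken without a counterion.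

Working from the structures, the kind of step and a remark on the starting form, with no number in hand, the forecaster reasoned that the start was already far along the path, with C4-H4 leaning into the cationic metal, stretched, and Pd6-H4 partly formed. No vacant site had to open, it thought, and H4 only had to slide from C4 to Pd6 while C2 and C4 turned into a side-on alkene hold, so it expected a small barrier. The phosphorus across from the incoming hydride competed with it for the same metal orbital, which it took to put the end level with the start or a little above, and to push the saddle point somewhat late. The electron-poor ring on C4 weakened the donation from C4-H4 to the metal but made the alkene a better acceptor, and it judged that these effects nearly cancelled, perhaps easing the transfer a little, while the remote butyl group did nothing. It therefore committed to a low barrier and to a saddle point with Pd6-H4 already near a true hydride length and C4-H4 well stretched, effectively broken.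

Now for what the calculation found. OrbMol v2 approximates ωB97M-V/def2-TZVPD; a small network taught at that level on like steps corrected the electronic energies. Zero-point energy is not part of the electronic energies, and a hydrogen moves in this step. Numbers mean gas-phase electronic energy, measured from the starting minimum, save where noted. The path has a climb of 5.3 kcal/mol in electronic energy to the saddle point and a barrier of 4.7 kcal/mol in free energy (298 K, one atmosphere, low modes after Grimme). A single initial conformer underlies the barrier. The forecast of 4.0 kcal/mol for the barrier in electronic energy came out 1.3 kcal/mol too low. The correction enters the electronic energy only, and the thermal terms are the potential's own. The end minus the start comes to 0.5 kcal/mol in electronic energy, and the two count as level. In free energy at 298 K the end lies at 0.1 kcal/mol against the start.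

On to the geometry, starting with the hydrogen in transit. Before the step C4-H4 is 1.17 Å, at the saddle point 1.67 Å, and the guess for C4-H4 at the saddle point, 1.50 Å, ended up 0.17 Å too short. Pd6-H4 is 1.60 Å in the transition structure and 1.58 Å after the step, and the forecast of 1.61 Å for Pd6-H4 in the transition state was 0.01 Å too long. Pd6-C4 is 2.36 Å before the step and 2.25 Å in the transition state. Pd6-C2 comes to 2.14 Å in the transition state, against 2.03 Å before the step and 2.28 Å after the step. C2-C4 runs from 1.51 Å before the step to 1.41 Å at the transition state and to 1.37 Å after the step. Pd6-P5 is 2.35 Å before the step, 2.29 Å at the transition state and 2.24 Å after the step, and Pd6-P3 runs from 2.24 Å through 2.31 Å at the saddle to 2.35 Å. At the transition state the angle P5-Pd6-H4 is 92°, after the step 78°.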